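`Cl[C:3]#[N+:7][O-:5].C=CCOC(=O)[CH:9]=[CH2:2]`

A chlorine atom sits on C3 and the carbonyl carbon of an ester group on C9 in the reaction `Cl[C:3]#[N+:7][O-:5].C=CCOC(=O)[CH:9]=[CH2:2]>>C=CCOC(=O)[C@H:9]1[O:5][N:7]=[C:3](Cl)[CH2:2]1`. As drawn, from left to right, this step is a 1,3-dipolar cycloaddition of a nitrile oxide to an alkene. The nitrile oxide `Cl[C:3]#[N+:7][O-:5]` is a chain of four heavy atoms: chlorine, C3, N7 and O5. C3 is joined to N7 by a triple bond and bears no hydrogen; N7 carries a formal positive charge, and O5, bonded to N7 alone, a formal negative charge. The alkene partner `C=CCOC(=O)[CH:9]=[CH2:2]` is the allyl ester of acrylic acid. Its reacting double bond joins C9 to C2. C9 carries one hydrogen and the ester group, while C2 is a terminal methylene end with two hydrogens. The single-bonded oxygen of the ester leads to the allyl group, which holds a second carbon-carbon double bond; this one carries no label and stands unchanged in the product. Two bonds form, C3-C2 and O5-C9: the carbon end of the nitrile oxide joins the methylene end of the alkene, and its oxygen end joins the carbon that bears the ester group. C3-N7 drops to a double bond, and C2-C9 drops to a single bond. The product `C=CCOC(=O)[C@H:9]1[O:5][N:7]=[C:3](Cl)[CH2:2]1` holds a new five-membered ring of C9, O5, N7, C3 and C2. In this ring C3 bears the chlorine, C2 is a methylene group, the formal charges on N7 and O5 are gone, and C9, with its hydrogen and ester group, is a stereocentre as drawn. Gas phase, electronic energies, barriers from the complex of the two partners; the geometries come from B3LYP-D3(BJ)/def2-SVP. The two molecules first bind to a complex that lies 2.3 kcal/mol below them at B3LYP/def2-SVP; from the separated molecules the saddle point stands at 6.9 kcal/mol: the barriers here count from the complex, where the climb starts. Keep basis-set superposition in mind: with a double-zeta basis, partners that sit close use each other's basis functions, so the complex and the saddle point both come out a few kcal/mol too low relative to the separated molecules. At B3LYP/def2-SVP this step's barrier is 9.2 kcal/mol, at B3LYP-D3(BJ)/def2-SVP 8.4 kcal/mol: a move by -0.8 kcal/mol. Eight of ten of the 1,474 steps of its class computed alike show a move between -3.4 kcal/mol and -1.2 kcal/mol, with a median of -2.3 kcal/mol: this step lies over the upper end of that span. What to allow for on a next step of this class computed alike: 1.1 kcal/mol around the barrier at B3LYP/def2-SVP with the class's median added, as in eight of ten or more of these steps. For this step the sum did not come within the allowance: 6.9 kcal/mol, 1.5 kcal/mol from its barrier at B3LYP-D3(BJ)/def2-SVP; without the median added the miss is 0.8 kcal/mol; this step is itself among the 1,474 steps counted.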